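The bonds to be made and broken stand in the reaction as drawn: `C[C:5]#[N+:1][CH2-:7].COC(=O)[CH:8]=[CH2:2]>>COC(=O)[C@@H:8]1[CH2:7][N:1]=[C:5](C)[CH2:2]1`.

As drawn, from left to right, this step is a 1,3-dipolar cycloaddition of a nitrile ylide to an alkene.

Which molecules meet on the left? The nitrile ylide has C5, bearing a methyl group, triple-bonded to N1. N1 carries the formal positive charge and is joined to C7, a methylene carbon with the formal negative charge. Its partner is methyl acrylate, with the double bond C2-C8: C2 is the terminal methylene carbon, and C8 carries one hydrogen and the methyl ester group.

Which bonds change? Two bonds form: C5-C2 joins the methyl-bearing carbon of the ylide to the terminal carbon of the alkene, and C7-C8 joins the methylene carbon of the ylide to the ester-bearing carbon. C2-C8 drops to a single bond. The triple bond at N1 is drawn as a double bond on the product side, and both formal charges are gone.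

What stands on the right? One molecule, a cyclic imine with a five-membered ring of C8, C7, N1, C5 and C2. N1 and C5 are the ends of its double bond, C7 and C2 are its methylene carbons, and C8 is drawn as a stereocentre.

The two levels differ in how the energy is computed, not in the structures: the geometries are those of B3LYP-D3(BJ)/def2-SVP; all energies are electronic energies in the gas phase; each reaction energy is taken between the separate, relaxed molecules of the two sides. At B3LYP/def2-SVP this step's reaction energy is -65.4 kcal/mol; at B3LYP-D3(BJ)/def2-SVP it is -71.8 kcal/mol: the reaction energy shifts by -6.4 kcal/mol. For this class (262 counted steps), the same change of level shifts the reaction energy by -7.4 kcal/mol in the median, by -9.0 kcal/mol to -6.1 kcal/mol in eight of ten; this step is among those counted and lies inside that span. With a further step of this class in hand, the estimate of the reaction energy at B3LYP-D3(BJ)/def2-SVP is the value at B3LYP/def2-SVP less 7.4 kcal/mol, allowing 1.6 kcal/mol, as far as that span reaches from the median; that margin is on the change of level alone. Applied to this step, the rule turns -65.4 kcal/mol into -72.8 kcal/mol (less 7.4 kcal/mol), where B3LYP-D3(BJ)/def2-SVP gives -71.8 kcal/mol; the difference, 1.0 kcal/mol, is inside the margin.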